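The forecaster of this case had the structures, the bonds that change, the level, the medium and the question asked. It had no number of the calculation, neither an energy nor a length. The reaction as drawn is `c1(-c2c(C)c(-c3ccccc3)ccc2)ccc(c(n1)OC)CN[C@@H](CO)[C@@](OCC(F)(F)F)([NH2+:1]CCC)[O-:9].c1[c:10](=[O:4])[nH:6]ccc1>>c1c(c(C)c(-c2ccccc2)cc1)-c1nc(OC)c(cc1)CN[C@@H](CO)[C@](OCC(F)(F)F)([OH:9])[NH:1]CCC.c1[c:10]([OH:4])[n:6]ccc1`. As drawn, the step is a proton relay via 2-pyridone that turns a zwitterionic tetrahedral adduct into the neutral form.

The drawing shows the following. In the substrate, N1 carries H1 and a positive formal charge, and O9 carries a negative formal charge on the carbon bonded to N1. That carbon also bears the trifluoroethoxy group. In the pyridone, H6 sits on the ring nitrogen N6, and O4 is doubly bonded to C10, the ring carbon next to N6. In the products, the former H6 is bonded to O9 and the former H1 is bonded to O4. Two bonds form, O9-H6 and H1-O4, and two break, N1-H1 and N6-H6.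

The forecaster pictured the pyridone as a shuttle spanning the two charged ends of the substrate. It reasoned that this charge-separated species would be poorly stabilised in the gas phase. It expected collapse to the neutral form to be strongly downhill. The forecaster judged that the heavy atoms would need very little reorganisation, and that the barrier should therefore stay low. The forecaster argued that loss of zero-point energy in the two stretching modes would reduce the barrier further.

For the lengths, the forecaster reasoned that the alkoxide oxygen O9 was the strongest base present, and that the transfer of H6 from N6 to O9 should therefore be the further advanced. N6-H6 should accordingly be stretched well beyond a normal length at the transition state. The forecaster reasoned that growing negative charge on O4 would then pull H1 from N1. N1-H1 should be the less stretched of the two.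

The origin of the energies and coordinates is a neural network potential, OrbMol v2. Barriers count from the starting minimum, as gas-phase free energy (298 K, 1 atm, low modes after Grimme); at the reactant end the molecules form one complex.

For the step as a whole the calculation shows a -1.5 kcal/mol reaction energy, from start to end of the path, the products lying together as one complex. At this level, and from complex to complex, the collapse to the neutral form is less downhill than the forecaster expected. The climb comes out as a 3.3 kcal/mol barrier. The blind forecast of 3.0 kcal/mol for the barrier came out 0.3 kcal/mol too low. The start is one located arrangement of the partners, in one conformer, which need not be the lowest.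

The two new bonds come next. The product side has an O9-H6 length of 0.99 Å at the path's end and an H1-O4 distance of 1.00 Å in the path's last minimum. O9-H6 in the transition state, 1.16 Å, is shorter than H1-O4, 1.41 Å. The bond orders are Wiberg values, computed with GFN2-xTB. In those terms the saddle point shows O9-H6 with a bond order of 0.50 at the saddle point, H1-O4 with a bond order of 0.25 and O4-C10 with a bond order of 1.37. The two bonds that break appear in the same structure as N1-H1 with a bond order of 0.63 and N6-H6 with a bond order of 0.36.

The lengths of these two bonds remain. For the bond at N1, the reactant side has N1-H1 at 1.04 Å at the reactant end of the path, and the saddle point has N1-H1 at 1.13 Å in the transition structure. The guess of 1.20 Å for N1-H1 came out 0.07 Å too long. For the bond at N6, the reactant side has N6-H6 of length 1.04 Å at the path's reactant end, and the saddle point has N6-H6 measuring 1.35 Å in the transition structure. The forecast of 1.30 Å for N6-H6 ended up 0.05 Å too short. The potential was fitted to ωB97M-V with def2-TZVPD. One shift fitted to DFT on related steps lowered the energy of the saddle point by three tenths of a kcal/mol.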